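Look at the groups on and next to the reacting atoms in this reaction: `COC(=O)C[C:2]1=[CH:9][CH2:1]N(C)[CH2:7]1>>COC(=O)C[c:2]1[cH:9][cH:1]n(C)[cH:7]1.[H][H]`. As drawn, from left to right, this step is a loss of dihydrogen from a five-membered ring (a 1,4-elimination across the ring).

You have one molecule on the left, `COC(=O)C[C:2]1=[CH:9][CH2:1]N(C)[CH2:7]1`, and two on the right. What sits at the reacting atoms? C1 and C7 are both ring methylene carbons, and each is bonded to the ring nitrogen, which carries a methyl group. So the nitrogen stands between the two carbons that give up hydrogen. C1 bears H1 and one further hydrogen; C7 bears H7 and one further hydrogen. Neither carbon carries any group other than hydrogen outside the ring.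

And the remaining ring atoms? They are C9 and C2, joined by the one double bond of the ring, with C9 bonded to C1 and C2 bonded to C7. C9 bears a single hydrogen. C2 bears no hydrogen; it carries the side chain, a methylene group that links it to the ester group. The methyl group on the nitrogen and this side chain stand unchanged on both sides of the reaction.

Which bonds change? H1-C1 breaks, C7-H7 breaks, and H1-H7 forms, which gives the dihydrogen `[H][H]`. What is new in the ring of `COC(=O)C[c:2]1[cH:9][cH:1]n(C)[cH:7]1`? C1-C9 rises to a double bond, C2-C7 rises to a double bond, and C9-C2 drops to a single bond. C1 and C7 now bear one hydrogen each.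

Electronic energies in the gas phase, barriers from the reactant at its lowest located minimum; both levels on geometries from B3LYP-D3(BJ)/def2-SVP. -2.1 kcal/mol: by so much this step's barrier moves from B3LYP/def2-SVP, 48.0 kcal/mol, to B3LYP-D3(BJ)/def2-SVP, 45.9 kcal/mol. Its class, 149 steps computed alike, has a median of -1.5 kcal/mol for that change, with eight of ten from -2.1 kcal/mol to -0.9 kcal/mol: this step lies at the lower edge of that span. Add the class's median to a barrier at B3LYP/def2-SVP: in eight of ten or more of these steps the sum lay within 0.6 kcal/mol of the barrier at B3LYP-D3(BJ)/def2-SVP; on a next step of the class allow for as much. For this step too the sum came within the allowance: 46.5 kcal/mol, 0.6 kcal/mol from its barrier at B3LYP-D3(BJ)/def2-SVP.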